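Question: for formaldehyde `C=O` and the ether `C[CH2:3][O:2]CN`, which combine to `CCOCOCN`, how high is the barrier and what does the transition state look like?

The forecaster thought of an insertion of the carbonyl group into the ether bond C3-O2. The labelled reaction is `[O:6]=[CH2:1].C[CH2:3][O:2]CN>>C[CH2:3][O:6][CH2:1][O:2]CN`. Read off the drawn structures, C1-O2 forms, C3-O6 forms and C3-O2 breaks, and the carbonyl bond C1-O6 drops to a single bond. The reacting atoms C1, O2, C3 and O6 make up a ring of four atoms at the transition state.

The forecaster reasoned that such a small ring would force the ethyl carbon to exchange one oxygen for the other from one and the same side. It reasoned that this arrangement should be poor for a saturated carbon, and that nothing acidic or catalytic would be present to help. The forecaster pictured the migrating carbon as a weakly bound group with cation character between the two oxygens. In the forecaster's view the methyl group on that carbon should stabilise the positive character somewhat, and the nitrogen lone pair should help to accommodate the departing oxygen. These two aids were expected to take something off the barrier, which the forecaster expected to remain very high all the same. The forecaster argued that trading a pi bond for a sigma bond should release energy, and it thought that this would speak against a late transition state. The breaking bond was expected to be stretched considerably. The forming bond to the ethyl carbon should, the forecaster thought, be as long or somewhat longer. The forecaster concluded that the transition state would be central because both bonds to the migrating carbon should be stretched to nearly the same degree.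

The RGD1 data set reports no path followed from this saddle point at a DFT level; it assigned the saddle point to this reaction with a trained classifier. The saddle point and the energies are the set's: electronic energies at B3LYP-D3/TZVP in the gas phase, each side as the set optimised it, each molecule on its own. Ours, at B3LYP-D3(BJ)/def2-SVP on the set's geometries, are the bond orders (Wiberg, IAO basis) and the IAO charges.

The geometry of the four-membered ring comes before the energies. For the new bond from the ether oxygen to the carbonyl carbon, the optimised saddle point has a C1-O2 distance of 1.53 Å at the transition state. The ethyl carbon sits between its two oxygens, and on the side of the carbonyl oxygen the structure shows a C3-O6 distance of 2.23 Å. On this forming bond, the forecast of 2.10 Å for C3-O6 is 0.13 Å shorter than the calculated value and counts as a hit. On the side of the ether oxygen the same structure has a C3-O2 distance of 2.07 Å. The forecast of 2.00 Å for C3-O2 is 0.07 Å shorter than the calculated value and counts as a hit.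

The bond orders say how much bonding stands at these distances. Around the migrating carbon the analysis finds C3-O6 with a bond order of 0.36 and C3-O2 with a bond order of 0.37. The other two edges of the ring are C1-O2 with a bond order of 0.76 and C1-O6 with a bond order of 1.26. Expressed as shares of each bond's change between reactant and product, C1-O2 has made 78% of its change in bond order, C3-O6 has made 38% of its change in bond order, and C3-O2 has made 62% of its change in bond order. On average the three forming and breaking bonds stand at 59% of their change in bond order. As to where the saddle point stands between the two sides, the blind forecast that the transition state would be central holds: the transition state is central.

The energies remain. For the balance between the two sides the calculation gives a -17.5 kcal/mol reaction energy. Seen from the product, the back reaction faces a reverse barrier above the product that comes to 72.6 kcal/mol. In the forward direction the insertion has a barrier of 55.1 kcal/mol above the separate reactants. With regard to this height, the blind forecast of 80.0 kcal/mol for the barrier lies 24.9 kcal/mol over the calculated value.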